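`COC(OC)[S@@:5](=O)[O:2][C:1](C)(C)[C:6]#[CH:7]`

Five atoms make up the ring in which the bonds change: S5, O2, C1, C6 and C7. Writing the step out so I can look at it: `COC(OC)[S@@:5](=O)[O:2][C:1](C)(C)[C:6]#[CH:7]>>COC(OC)[S:5](=O)([CH:7]=[C:6]=[C:1](C)C)=[O:2]`. The step drawn here, read from left to right, is a [2,3] rearrangement of a propargyl sulfinate to an allenyl sulfone.

Reading the left side: S5 carries an oxo oxygen, the carbon with the two methoxy groups, and O2. O2 leads on to C1, which bears two methyl groups and the alkyne. C6 is the inner alkyne carbon, and C7 is the outer one, with its hydrogen. Across the arrow, one bond forms, C7-S5, and one breaks, C1-O2. C6-C1 rises to a double bond, O2-S5 rises to a double bond, and C7-C6 is drawn triple on the left and double on the right. Nothing new gets attached from outside: S5 simply moves from one end of the three-carbon chain to the other.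

Open points for later me: does S5 reach C7 while O2 still holds on to C1? Which of the two bonds moves first? Does anything sit between the two ends as an intermediate?

Distances first. For the breaking bond, the calculation has a C1-O2 distance of 1.45 Å at the reactant end of the path and a C1-O2 distance of 2.01 Å at the transition state. For the forming bond, the matching pair is a C7-S5 distance of 2.45 Å and a C7-S5 distance of 1.81 Å at the product end of the path.

How far has each bond come? The charges are IAO charges and the bond orders are of Wiberg's kind, in the IAO basis, at B3LYP-D3(BJ)/def2-SVP. The saddle point carries C7-S5 with a bond order of 0.24 at the transition state and C1-O2 with a bond order of 0.36. As progress, C7-S5 stands at 31% of its change in bond order, and C1-O2 stands at 60% of its change in bond order. On the sequence, along the path C7-S5 lags behind C1-O2.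

Where does that put the saddle point between the two ends? On average the two forming and breaking bonds stand at 46% of their change in bond order at the transition state, and this is a central transition state. One stage or several? Along the path the bonds change in one stage.

Which ring atoms shift in charge on the way up? For the oxygen, the pair is O2 with a charge of -0.57 e at the reactant end of the path and O2 with a charge of -0.76 e at the transition state. For the sulfur, it is S5 with a charge of 1.10 e at the reactant end of the path and S5 with a charge of 1.29 e at the transition state.

Now the energies. Unless something else is named, barriers are counted from the reactant at its lowest located minimum and given in free energy (harmonic, 1 atm), in the gas phase, at ωB97M-V/def2-TZVP//B3LYP-D3(BJ)/def2-SVP. The climb comes out as a barrier of 29.9 kcal/mol in free energy (harmonic, 1 atm) above the reactant at its lowest located minimum at ωB97M-V/def2-TZVP//B3LYP-D3(BJ)/def2-SVP in the gas phase. Where does the step end? The allenyl sulfone lies at the far side of the path, with a -14.7 kcal/mol reaction energy in free energy (harmonic, 1 atm) between the reactant and the product, each at its lowest located minimum at ωB97M-V/def2-TZVP//B3LYP-D3(BJ)/def2-SVP in the gas phase.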